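Student: When someone quotes the barrier of this cycloaddition, which number do they mean?

Tutor: Let us look at the two molecules as drawn before any number. In `Br[C:1]#[N+:7][O-:9]` the carbon C1 carries a bromine and is triply bonded to N7, which bears a positive formal charge and holds the negatively charged O9. In `O=C(C1CC1)[CH:2]=[CH2:4]` the alkene carbon C2 sits next to a carbonyl group that carries a cyclopropyl ring, and C4 is a plain methylene end. The product `O=C(C1CC1)[C@H:2]1[C:1](Br)=[N:7][O:9][CH2:4]1` shows what has to happen. C1-C2 forms and O9-C4 forms. C1-N7 drops to a double bond, and C2-C4 drops to a single bond. The reacting atoms form a ring of five atoms at the saddle point, with the enone s-cis.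

The forecaster reasoned that C4 would rather bond to the carbon of the dipole, so that handing it the oxygen should cost some extra energy. It thought that the acyl group beside the bromine would add to the barrier, and that the bromine should take a little off again. The forecaster expected a large release of energy, since two pi bonds would be traded for two sigma bonds in an unstrained ring.

Now a convention is needed: barriers are counted from the separated molecules; unless something else is named they are given in electronic energy, in the gas phase, at ωB97M-V/def2-TZVP//B3LYP-D3(BJ)/def2-SVP. In that convention the saddle point has a barrier in electronic energy above the separated molecules at ωB97M-V/def2-TZVP//B3LYP-D3(BJ)/def2-SVP in the gas phase that comes to 8.1 kcal/mol. On the height of the climb, the blind forecast of 12.5 kcal/mol for the barrier in electronic energy above the separated molecules at ωB97M-V/def2-TZVP//B3LYP-D3(BJ)/def2-SVP in the gas phase was 4.4 kcal/mol too high. The blind forecast of -46.0 kcal/mol for the reaction energy in electronic energy between the separate, relaxed molecules of the two sides at ωB97M-V/def2-TZVP//B3LYP-D3(BJ)/def2-SVP in the gas phase was 9.2 kcal/mol too high.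

Next we change the kind of energy and keep everything else. With zero-point energy, going from electronic energy to electronic energy with zero-point energy at B3LYP-D3(BJ)/def2-SVP in the gas phase moves the barrier, counted from the separated molecules, by 0.8 kcal/mol, which counts as about the same. One step further, going from electronic energy to enthalpy at B3LYP-D3(BJ)/def2-SVP in the gas phase moves the barrier, counted from the separated molecules, by 0.1 kcal/mol, which counts as about the same. For the free energy the calculation yields a barrier in free energy (harmonic, 1 atm) above the separated molecules at ωB97M-V/def2-TZVP//B3LYP-D3(BJ)/def2-SVP in the gas phase that comes to 21.1 kcal/mol. Treating the low modes differently gives a barrier in free energy (low modes after Grimme, 1 atm) above the separated molecules at ωB97M-V/def2-TZVP//B3LYP-D3(BJ)/def2-SVP in the gas phase that comes to 21.2 kcal/mol. The standard state of a free energy for dissolved species is the agreed reference concentration at which every species is counted, in place of a reference pressure. With that state we obtain a barrier in free energy (low modes after Grimme, 1 M) above the separated molecules at ωB97M-V/def2-TZVP//B3LYP-D3(BJ)/def2-SVP in the gas phase that comes to 19.3 kcal/mol.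

Last comes the level of theory, on unchanged geometries: the barrier in electronic energy above the separated molecules in the gas phase, always with the saddle point and the minima on both sides as optimised at B3LYP-D3(BJ)/def2-SVP, comes to 3.4 kcal/mol at B3LYP-D3(BJ)/def2-SVP, 11.2 kcal/mol at M06-2X/def2-TZVP, 4.1 kcal/mol at PBE0-D3(BJ)/def2-SVP, 7.9 kcal/mol at ωB97X-D/def2-SVP and 8.1 kcal/mol at ωB97M-V/def2-TZVP. Against the geometry's own level, going from B3LYP-D3(BJ)/def2-SVP to PBE0-D3(BJ)/def2-SVP//B3LYP-D3(BJ)/def2-SVP, in electronic energy in the gas phase, moves the barrier, counted from the separated molecules, by 0.7 kcal/mol, which counts as about the same. Also, going from B3LYP-D3(BJ)/def2-SVP to ωB97X-D/def2-SVP//B3LYP-D3(BJ)/def2-SVP, in electronic energy in the gas phase, raises the barrier, counted from the separated molecules, by 4.5 kcal/mol. Finally, going from B3LYP-D3(BJ)/def2-SVP to M06-2X/def2-TZVP//B3LYP-D3(BJ)/def2-SVP, in electronic energy in the gas phase, raises the barrier, counted from the separated molecules, by 7.8 kcal/mol.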